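`C[NH:2][CH:6]=O.C/[N:5]=[N:4]/N`

Four atoms carry the whole change: N2, C6, N4 and N5, which at the saddle point form a ring of four reacting atoms. The starting molecules are the formamide `CNC=O` and the triazene `C/N=N/N`, and the labelled reaction is `C[NH:2][CH:6]=O.C/[N:5]=[N:4]/N>>C[N:5]([N:4](N)[CH:6]=O)[NH:2]C`. Read from the drawings, the amide bond N2-C6 breaks. The formyl carbon is handed to the triazene nitrogen, where N4-C6 forms. The methylamino nitrogen goes to the neighbouring nitrogen, where N5-N2 forms. Between them, N4-N5 drops to a single bond. The product is `C[NH:2][N:5](C)[N:4](N)[CH:6]=O`, a chain of nitrogen atoms with the formyl group on N4.

What has to be known before any barrier of this step is quoted? It has to be known where the geometries come from and from where the energy is counted. On both points, what follows is electronic energy at B3LYP-D3(BJ)/def2-SVP in the gas phase wherever nothing else is named, with each barrier counted from the separated molecules. The saddle point and the minima on both sides were optimised there, and every other level is a single point on those geometries.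

How far does the number depend on the level named beside it? Which way does each change of level go, and by how much? Taking the two other levels in turn, set against B3LYP-D3(BJ)/def2-SVP, M06-2X/def2-TZVP//B3LYP-D3(BJ)/def2-SVP raises the barrier, counted from the separated molecules, by 4.1 kcal/mol, both in electronic energy in the gas phase. For the second of them, set against B3LYP-D3(BJ)/def2-SVP, ωB97M-V/def2-TZVP//B3LYP-D3(BJ)/def2-SVP raises the barrier, counted from the separated molecules, by 3.1 kcal/mol, both in electronic energy in the gas phase.

And how high is the barrier itself at each level? In the same order of levels, on the geometries optimised at B3LYP-D3(BJ)/def2-SVP, the saddle point's and those of the minima on both sides, the barrier in electronic energy above the separated molecules in the gas phase comes to 69.2 kcal/mol at B3LYP-D3(BJ)/def2-SVP, 73.3 kcal/mol at M06-2X/def2-TZVP and 72.4 kcal/mol at ωB97M-V/def2-TZVP.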